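At the reactant end of the path, before any bond has started to change, the molecule is the one on the left of `CN(C)[C:4]([O:7][CH2:8][C:3](C1CC1)=[CH2:2])=[S:5]>>CN(C)[C:4](=[O:7])[S:5][CH2:2][C:3](C1CC1)=[CH2:8]`. The step drawn here, read from left to right, is a concerted [3,3] rearrangement of an O-allylic thiono compound to the S-allylic thiolo compound. Read as drawn, the reactant `[CH2:2]=[C:3]([CH2:8][O:7][C:4](=[S:5])N(C)C)C1CC1` has a carbon, C4, with three partners: a dimethylamino group attached through its nitrogen, the sulfur S5 attached by a double bond, and the oxygen O7 attached by a single bond. O7 is joined by a single bond to the methylene carbon C8. C8 is bonded to C3, and C3 carries a double bond to the terminal methylene carbon C2. The chain from S5 through C4, O7, C8 and C3 to C2 counts six atoms, and its two end atoms, S5 and C2, are unbonded in the reactant. C3 also bears a cyclopropyl group, a three-membered carbon ring attached through one of its carbons. That group stands on the middle atom of the three-carbon unit C8, C3, C2. The dimethylamino group stands on the middle atom of the other three-atom unit, S5, C4, O7. C8 and C2 each carry two hydrogens and no other substituent. On the way to the product `[CH2:8]=[C:3]([CH2:2][S:5][C:4](=[O:7])N(C)C)C1CC1`, S5-C2 forms as a new bond between sulfur and carbon, and O7-C8 breaks. In the same step C4-O7 rises to a double bond and S5-C4 drops to a single bond. C8-C3 rises to a double bond and C3-C2 drops to a single bond. In the product, C4 still carries the dimethylamino group, now with O7 attached by a double bond and S5 by a single bond. S5 is bonded to C2, C2 to C3, and C3 keeps the cyclopropyl group and is doubly bonded to C8, now the terminal methylene carbon. At the saddle point, S5, C4, O7, C8, C3 and C2 form a ring of six atoms in a chair, lying roughly as in the chair form of cyclohexane. How far along the path from reactant to product does that saddle point stand? Counted from the minimum at the reactant end of the path, the energies are electronic, at B3LYP-D3(BJ)/def2-SVP in the gas phase; how far a bond has come is measured by the share made of its change in Wiberg bond order from end to end of the path. The step has a barrier of 27.3 kcal/mol and a reaction energy of -4.9 kcal/mol. The saddle point in numbers: S5-C2 2.61 Å (bond order 0.29) and O7-C8 1.92 Å (bond order 0.42). There the two forming and breaking bonds have come 42% of their way on the mean; in its class, 205 steps computed alike, the median is 42% and eight of ten lie between 40% and 44%: this step lies inside that span. Of these steps the half with a reaction energy of -11.7 kcal/mol or under has its saddle points at a median of 41%, the other half at 43%: 2 points apart, the more downhill half the less far along, but step by step the tie is weak (a correlation of +0.47 between reaction energy and progress; under +0.50): in this class the two halves do not part clearly; this step is of the less downhill half. Three classes computed alike, in the order of their median reaction energies, each with that median and with the median of how far the bonds have come at its saddle points: 63 steps of the kind a 1,3-dipolar cycloaddition of a nitrile imine to a nitrile: -79.2 kcal/mol, 17%; this step's own class, 205 steps: -11.7 kcal/mol, 42%; 648 steps of the kind a [1,5]-sigmatropic hydrogen shift: -1.4 kcal/mol, 49%. In 0 of every 100 steps of this step's class the bond that stands in S5-C2's place is further along at the saddle point than the one in O7-C8's, in 77 the other way round; in 23 the two are level or no call can be made; in this step O7-C8 is the further along. Eight of ten or more of the steps of this step's class keep within 2 points of its median; allow for as much on a next step of the class.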